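The bonds that have to be made and broken stand in the labelled reaction `CO[C:9]1=[CH:7][C:2](=O)[C@H:6]1C>>CO/[C:9]([CH:7]=[C:2]=O)=[CH:6]\C`. C2-C6 breaks. C2-C7 rises to a double bond, C9-C6 rises to a double bond, and C7-C9 drops to a single bond. No other link between atoms changes as drawn.

What does the reactant look like around these bonds? Four carbons close a ring, and going round it one meets C2, C6, C9 and C7. C2 is the carbonyl carbon. C6 bears a hydrogen and the methyl group, and it is the stereocentre of the molecule. C9 bears the methoxy group. C7 bears a hydrogen and shares the ring double bond with C9.

What becomes of the ring? Losing C2-C6 opens it, and the same carbons stand as an open chain running C2, C7, C9, C6. Nothing enters and nothing leaves, so reactant and product are isomers.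

What stands at each end of the chain? At one end, C2 has double bonds to its oxygen and to C7, which makes that end a ketene. At the other end, C6 keeps its hydrogen and its methyl group and has a double bond to C9, so the product has no stereocentre at C6.

How is the double bond at that end drawn? The product carries the methyl group on C6 and the methoxy group on C9 on the same side of C9-C6. C7-C9 is the single link between the ketene and this double bond.

How high is the pass between these two structures?

Each number in a solvent rests on single points at the gas-phase geometries, in electronic energy at B3LYP-D3(BJ)/def2-SVP, and is set against the gas phase; the barrier is counted from the minimum at the reactant end of the path; up to 0.5 kcal/mol counts as about the same. For the opening of the ring the calculation gives a barrier of 23.8 kcal/mol in the gas phase.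

Acetonitrile raises the barrier by 2.2 kcal/mol in the conductor-like model and raises it by 2.6 kcal/mol in SMD. Toluene raises the barrier by 1.2 kcal/mol in the conductor-like model and raises it by 1.7 kcal/mol in SMD. In the conductor-like model the barrier comes out 1.0 kcal/mol higher in acetonitrile than in toluene.

By charge is meant the IAO charge. The labelled atoms are C2, C6, C7 and C9, the carbons of the ring as drawn in the reactant, and the bonds that change at them are C2-C6, C2-C7, C9-C6 and C7-C9. Signs aside, the labelled atoms bear 0.17 e more charge at the transition state than at the reactant end of the path. In every 100 steps computed alike whose labelled atoms bear over 0.10 e more charge, signs aside, at the transition state, acetonitrile in the conductor-like model lowers the barrier in 64, raises it in 16 and leaves it about the same in 20: this step belongs to the 16 with the higher barrier; in SMD acetonitrile raises this step's barrier.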